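What has to be made and what has to be broken in `O=[N+]([O-])/[CH:4]=[CH:9]/[CH:3]=[CH2:1].COC(=O)C[CH:6]=[O:5]>>COC(=O)C[C@@H:6]1[C@@H:4]([N+](=O)[O-])[CH:9]=[CH:3][CH2:1][O:5]1`? Reading the two sides, C4-C6 forms and C1-O5 forms. C6 bears the methylene of the ester side chain, and C4 carries the nitro group. C4-C9 drops to a single bond, C3-C1 drops to a single bond and C6-O5 drops to a single bond. C9-C3 rises to a double bond. The atoms C6, C4, C9, C3, C1 and O5 now stand in one ring of six atoms. The step drawn here, read from left to right, is a hetero-Diels-Alder reaction of a diene with a heterodienophile.

How high is the barrier of this step? A barrier is a difference between two energies. Which two, and which kind of energy? And what becomes of the number when the method or the medium is changed? Those terms have to be fixed before any value means anything. As a convention, unless something else is named, barriers are counted from the separated molecules and given in electronic energy, in the gas phase, at ωB97M-V/def2-TZVP//B3LYP-D3(BJ)/def2-SVP. On that count the calculation finds a 20.5 kcal/mol barrier in electronic energy above the separated molecules at ωB97M-V/def2-TZVP//B3LYP-D3(BJ)/def2-SVP in the gas phase.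

Are separated molecules the only sensible origin? The two molecules also meet in a complex at the reactant end of the path, a minimum that serves as a starting point of its own. Begin the count there and the calculation returns a 26.1 kcal/mol barrier in electronic energy above the complex of the two partners at ωB97M-V/def2-TZVP//B3LYP-D3(BJ)/def2-SVP in the gas phase. How far apart do the two zeros lie at the method that made the geometries? Counted from the complex of the two partners the barrier in electronic energy at B3LYP-D3(BJ)/def2-SVP in the gas phase is 9.8 kcal/mol higher than counted from the separated molecules. The depth of the complex is no sharp number here: in a double-zeta basis close partners borrow each other's basis functions, and that lowers both the complex and the transition state by a few kcal/mol against the separated molecules.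

Now the method has to be questioned, with the structures left as they are. The barrier in electronic energy above the separated molecules in the gas phase, always with the saddle point and the minima on both sides as optimised at B3LYP-D3(BJ)/def2-SVP, comes to 12.5 kcal/mol at B3LYP-D3(BJ)/def2-SVP, 22.7 kcal/mol at B3LYP/6-31G(d), 20.4 kcal/mol at M06-2X/def2-TZVP, 22.9 kcal/mol at ωB97X-D/def2-TZVP and 20.5 kcal/mol at ωB97M-V/def2-TZVP. What does each of these shifts amount to against the method behind the geometries? With B3LYP-D3(BJ)/def2-SVP as the reference, B3LYP/6-31G(d)//B3LYP-D3(BJ)/def2-SVP gives a barrier, counted from the separated molecules, that is 10.2 kcal/mol higher, in electronic energy in the gas phase. In the same comparison, with B3LYP-D3(BJ)/def2-SVP as the reference, M06-2X/def2-TZVP//B3LYP-D3(BJ)/def2-SVP gives a barrier, counted from the separated molecules, that is 7.9 kcal/mol higher, in electronic energy in the gas phase. Likewise, with B3LYP-D3(BJ)/def2-SVP as the reference, ωB97X-D/def2-TZVP//B3LYP-D3(BJ)/def2-SVP gives a barrier, counted from the separated molecules, that is 10.4 kcal/mol higher, in electronic energy in the gas phase.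

One setting remains to be tested, the surroundings. At B3LYP-D3(BJ)/def2-SVP, in electronic energy, a conductor-like polarizable continuum model of acetonitrile in place of the gas phase raises the barrier, counted from the separated molecules, by 4.2 kcal/mol. For the second model, at B3LYP-D3(BJ)/def2-SVP, in electronic energy, the SMD (solvation model based on density) continuum model of acetonitrile in place of the gas phase raises the barrier, counted from the separated molecules, by 4.0 kcal/mol. Turning to the other medium, at B3LYP-D3(BJ)/def2-SVP, in electronic energy, a conductor-like polarizable continuum model of toluene in place of the gas phase raises the barrier, counted from the separated molecules, by 2.3 kcal/mol. With its second model, at B3LYP-D3(BJ)/def2-SVP, in electronic energy, the SMD (solvation model based on density) continuum model of toluene in place of the gas phase raises the barrier, counted from the separated molecules, by 2.7 kcal/mol.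

Where does the step lead once the ring is closed? The step has a reaction energy of -18.4 kcal/mol in electronic energy between the minima at the two ends of the path at ωB97M-V/def2-TZVP//B3LYP-D3(BJ)/def2-SVP in the gas phase. The same path shows a reaction energy of -14.2 kcal/mol in electronic energy between the minima at the two ends of the path at B3LYP-D3(BJ)/def2-SVP in the gas phase.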